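`O[CH2:10][CH3:9].CC=[C:1]=[NH:2]`

Notes to self on the ethanol plus ketenimine fork. The ring in which the bonds change has six atoms in both channels: C1, N2, a hydrogen, C9, C10 and H10. In channel 2 the reaction reads `O[CH2:10][CH3:9].CC=[C:1]=[NH:2]>>O[CH:10]=[CH2:9].C/C=[CH:1]\[NH2:2]`, and in channel 1 it reads `O[CH2:10][CH3:9].CC=[C:1]=[NH:2]>>O[CH:10]=[CH2:9].C/C=[CH:1]/[NH2:2]`. The reactants are the same pair, `CCO` and `CC=C=N`.

What the drawings say for channel 2: C10-H10 breaks and C1-H10 forms, C9-H9a breaks and N2-H9a forms. C10-C9 rises to a double bond, and C1-N2 drops to a single bond. Two hydrogens leave neighbouring carbons of one reactant and sit on the neighbouring carbon and nitrogen of the other. Channel 1 has the same list, with H9b in the place of H9a: C9-H9b breaks and N2-H9b forms. One product is the same in both, `C=CO`. The fork lies in the other product, namely in the geometry of its double bond next to C1: channel 2 gives `C/C=C\N`, channel 1 gives `C/C=C/N`.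

Questions to carry forward. Which of the two hydrogen transfers has come further at each saddle point? Does the picture differ between the channels? How high is each barrier, and how big is the gap?

A word on definitions, needed for everything below: the charges are IAO charges and the bond orders are of Wiberg's kind, in the IAO basis, at B3LYP-D3(BJ)/def2-SVP on the data set's geometries.

Channel 2, the hydrogen going from carbon to carbon: at the transition state of channel 2, C10-H10 and C1-H10 are about equally far along. Setting that transfer against the one toward nitrogen: C1-H10 is further along than N2-H9a at the transition state of channel 2, and at the transition state of channel 2, C10-H10 is further along than C9-H9a. On the charges around the second hydrogen, the calculation gives -0.44 e on C9 at the transition state of channel 2, 0.18 e on H9a and -0.49 e on N2.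

Channel 1, same questions. For H10: at the transition state of channel 1, C10-H10 and C1-H10 are about equally far along. Against the breaking bond at C9: C1-H10 is further along than C9-H9b at the transition state of channel 1. The charges the calculation gives here are -0.42 e on C9 at the transition state of channel 1, 0.18 e on H9b and -0.47 e on N2.

Side by side: the transition state is central in both channels. Also, the two channels are about the same in the mean share of their change in bond order that the four forming and breaking bonds have made, the charge on H10, the charge on C10, the charge on C1 and the synchronicity, all at the transition state.

Now the energies. Convention: what follows is electronic energy at B3LYP-D3/TZVP in the gas phase wherever nothing else is named, with each barrier counted from the separate reactants, each as the data set optimised it on its own. The energies are the RGD1 data set's own, at B3LYP-D3/TZVP; the set assigned each saddle point to its reaction with a trained classifier and reports no path followed from any of them at a DFT level; bond orders and charges are ours, at B3LYP-D3(BJ)/def2-SVP on the data set's geometries.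

How do the two product sides compare? The calculation finds that the reaction energy in electronic energy at B3LYP-D3/TZVP in the gas phase (between the molecules of the two sides, each as the data set optimised it on its own) on channel 1, -3.8 kcal/mol, and that on channel 2, -4.2 kcal/mol, are about the same.

Then the barriers: the calculation finds that going from channel 1 to channel 2 lowers the barrier in electronic energy at B3LYP-D3/TZVP in the gas phase (above the separate reactants, each as the data set optimised it on its own) by 1.1 kcal/mol, from 45.9 kcal/mol to 44.8 kcal/mol. The verdict from these numbers is that channel 2 is favoured over channel 1, of the channels that the data set holds from this reactant.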